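A: The forecaster saw the drawn structures and which bonds change, and it saw no number of the calculation.

B: Then give me the step.

A: As drawn, the step is `Clc1cccc([S@@:4]([CH2:1][CH:6]=[CH2:3])=[O:8])c1>>Clc1cccc([S:4][O:8][CH2:3][CH:6]=[CH2:1])c1`. As drawn, from left to right, this step is a [2,3]-sigmatropic rearrangement of an allylic sulfoxide or selenoxide (the Mislow-Evans type).

B: Which atoms take part?

A: C1, C6, C3, O8 and S4, and at the transition state they make a ring of five atoms. C1-S4 breaks and C3-O8 forms. C3-C6 drops to a single bond, C6-C1 rises to a double bond and S4-O8 drops to a single bond. The aryl ring stays on S4, and the chlorine stays on the aryl ring.

B: What did the forecaster make of the barrier from that?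

A: The forecaster reasoned that the allyl group and the sulfur-oxygen unit were well suited to this shift. It thought the chlorine would make sulfur slightly less willing to give up the carbon. It judged that effect to be small from the remote meta position. The forecaster inferred a figure for the barrier from these points.

B: And the look of the transition state?

A: The forecaster assumed that the product would not be strongly stabilized relative to the reactant, so the transition state should be central.

B: What about the two partial bonds?

A: Both should be stretched beyond their normal lengths, with C3-O8 still longer than a formed single bond. The forecaster expected C1-S4 to be the longer of the two because sulfur was the bigger atom.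

B: Turn to the calculation. On what footing do its energies stand?

A: Unless something else is named, an energy here is a free energy (harmonic, 1 M) at ωB97M-V/def2-TZVP on geometries from B3LYP-D3(BJ)/def2-SVP in the gas phase, and a barrier is counted from the reactant at its lowest located minimum.

B: How do the two sides compare?

A: The calculation arrives at a reaction energy in free energy (harmonic, 1 M) between the separate, relaxed molecules of the two sides at ωB97M-V/def2-TZVP//B3LYP-D3(BJ)/def2-SVP in the gas phase that comes to -0.8 kcal/mol.

B: How high is the saddle point across the levels?

A: With the saddle point and the minima on both sides kept as optimised at B3LYP-D3(BJ)/def2-SVP, the barrier in free energy (harmonic, 1 M) above the reactant at its lowest located minimum in the gas phase comes to 11.4 kcal/mol at B3LYP-D3(BJ)/def2-SVP, 22.8 kcal/mol at M06-2X/def2-TZVP, 14.6 kcal/mol at PBE0-D3(BJ)/def2-SVP, 19.6 kcal/mol at ωB97X-D/6-311+G(d,p) and 23.7 kcal/mol at ωB97M-V/def2-TZVP. The blind forecast of 24.0 kcal/mol for the barrier in free energy (harmonic, 1 M) above the reactant at its lowest located minimum at ωB97M-V/def2-TZVP//B3LYP-D3(BJ)/def2-SVP in the gas phase lies 0.3 kcal/mol over the calculated value and counts as a hit.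

B: Now the distances. What about the new bond between C3 and O8?

A: The optimised structures have a C3-O8 distance of 1.44 Å at the product end of the path and a C3-O8 distance of 2.11 Å at the transition state. The forecast of 2.05 Å for C3-O8 is 0.06 Å shorter than the calculated value and counts as a hit.

B: And the bond that is leaving sulfur?

A: For that one the computed geometries hold a C1-S4 distance of 1.90 Å at the reactant end of the path and a C1-S4 distance of 2.49 Å at the transition state. The forecast of 2.30 Å for C1-S4 is 0.19 Å shorter than the calculated value.

B: What do the charges on the reacting atoms look like?

A: The bond orders are of Wiberg's kind, in the IAO basis and the charges are IAO charges, at B3LYP-D3(BJ)/def2-SVP. S4 carries 1.03 e on S4 at the reactant end of the path and 0.70 e on S4 at the transition state. O8 carries -0.86 e on O8 at the reactant end of the path and -0.70 e on O8 at the transition state. The methylene end of the reactant has -0.37 e on C1 at the reactant end of the path and -0.27 e on C1 at the transition state. The alkene end has -0.27 e on C3 at the reactant end of the path and -0.17 e on C3 at the transition state.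

B: How far have the bonds come at the saddle point?

A: The two drawn changes stand at a C3-O8 bond order of 0.34 and a C1-S4 bond order of 0.33. Within the allyl group and the sulfur-oxygen unit the saddle point has a C6-C1 bond order of 1.47, a C3-C6 bond order of 1.48 and an S4-O8 bond order of 1.17. C3-O8 has made 34% of its change in bond order, and C1-S4 has made 58% of its change in bond order. On average the two forming and breaking bonds stand at 46% of their change in bond order, with a synchronicity of 0.74 at the transition state.

B: Where does that place the saddle point on the path?

A: The blind forecast that the transition state would be central holds: this is a central transition state. By experiment, the equilibrium between an allylic sulfoxide and its sulfenate usually lies on the side of the sulfoxide.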